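In the azimine `C/[N:1]=[N+:5](\C)[N-:4]C(=O)C(F)(F)F`, a methyl group sits on N1, a second methyl group on N5, and a trifluoroacetyl group on N4, its carbonyl carbon bonded directly to that nitrogen. In the alkyne `FC[C:2]#[CH:8]`, a fluoromethyl group sits on C2, and C8 is the terminal carbon, bearing one hydrogen. The product side is the single molecule `C[N:1]1[N:5](C)[N:4](C(=O)C(F)(F)F)[CH:8]=[C:2]1CF`. As drawn, from left to right, this step is a 1,3-dipolar cycloaddition of an azimine to an alkyne. The azimine is an open chain of three nitrogen atoms in the sequence N1, N5, N4, with N1 and N4 as its two ends. N1 is joined to N5 by a double bond, N5 bears a formal positive charge, and N4 bears a formal negative charge. Two bonds form and none breaks: N1-C2 is a new bond, and N4-C8 is a new bond. A ring of five atoms closes, made of three nitrogens and two carbons. N1-N5 drops to a single bond. C2-C8, a triple bond in the alkyne, is a double bond in the product, and it is the one double bond of the ring. The product carries no formal charges. N1, with its methyl group, is bonded to C2, the carbon with the fluoromethyl group. N4, with its trifluoroacetyl group, is bonded to C8, the carbon with the hydrogen. Both levels are run on one set of geometries, from B3LYP-D3(BJ)/def2-SVP; the comparison is of electronic energies in the gas phase; a reaction energy is the difference between the separate, relaxed molecules of the two sides. At B3LYP/def2-SVP this step's reaction energy is -59.2 kcal/mol; at B3LYP-D3(BJ)/def2-SVP it is -66.6 kcal/mol, a shift of -7.4 kcal/mol. Among the 413 steps counted for this class, the shift has its median at -8.1 kcal/mol; -9.8 kcal/mol to -6.8 kcal/mol holds eight of ten; this step is among those counted and lies inside that span. For a further step of this class, take 8.1 kcal/mol off the value at B3LYP/def2-SVP, and the result estimates that step's reaction energy at B3LYP-D3(BJ)/def2-SVP; 1.7 kcal/mol is the margin, that span's farthest reach from its median; the margin is on the shift between the two levels alone, not on how accurate either level is. Applied to this step, the rule turns -59.2 kcal/mol into -67.3 kcal/mol (less 8.1 kcal/mol), where B3LYP-D3(BJ)/def2-SVP gives -66.6 kcal/mol, 0.7 kcal/mol away, inside the margin. With the geometries unchanged, a better level, ωB97M-V/def2-TZVP, gives this step a reaction energy of -62.8 kcal/mol.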